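`CCC(=O)/[CH:3]=[CH:2]\[O:8][CH2:4][CH:6]=[CH2:1]`

A: Start with the bonds. C3-C1 forms and O8-C4 breaks. That is all the making and breaking that `CCC(=O)/[CH:3]=[CH:2]\[O:8][CH2:4][CH:6]=[CH2:1]` has to do to become `CCC(=O)[C@@H:3]([CH2:1][CH:6]=[CH2:4])[CH:2]=[O:8]`.

B: And the bonds in between?

A: As drawn, C2-O8 rises to a double bond and C4-C6 rises to a double bond. C3-C2 drops to a single bond, and C6-C1 drops to a single bond. The allyl group leaves the oxygen and arrives at carbon by its other end, and the enol ether becomes an aldehyde.

B: Which atoms take part at the saddle point?

A: C1, C6, C4, O8, C2 and C3. At the saddle point the reacting atoms form a ring of six atoms, and the optimised structure is a chair, with the ketone carbonyl group s-trans to the reacting C3-C2 double bond. The geometries come from B3LYP-D3(BJ)/def2-SVP.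

B: Then I have two questions. How high is the barrier? And what does the number become when other levels are applied as single points on the same set of structures?

A: A convention is needed before any number: energies are given in electronic energy at B3LYP-D3(BJ)/def2-SVP in the gas phase, unless something else is named, and a barrier is counted from the reactant at its lowest located minimum.

B: Take the shifts level by level, beginning with the two that share a name.

A: For this saddle point, going from B3LYP-D3(BJ)/def2-SVP to M06-2X/6-311+G(d,p)//B3LYP-D3(BJ)/def2-SVP, in electronic energy in the gas phase, raises the barrier, counted from the reactant at its lowest located minimum, by 4.8 kcal/mol.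

B: And with the other basis set?

A: Here going from B3LYP-D3(BJ)/def2-SVP to M06-2X/def2-TZVP//B3LYP-D3(BJ)/def2-SVP, in electronic energy in the gas phase, raises the barrier, counted from the reactant at its lowest located minimum, by 5.8 kcal/mol.

B: Next in line?

A: In the calculation, going from B3LYP-D3(BJ)/def2-SVP to PBE0-D3(BJ)/def2-TZVP//B3LYP-D3(BJ)/def2-SVP, in electronic energy in the gas phase, raises the barrier, counted from the reactant at its lowest located minimum, by 2.1 kcal/mol.

B: One shift is still missing.

A: It is this one: going from B3LYP-D3(BJ)/def2-SVP to ωB97M-V/def2-TZVP//B3LYP-D3(BJ)/def2-SVP, in electronic energy in the gas phase, raises the barrier, counted from the reactant at its lowest located minimum, by 4.9 kcal/mol.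

B: Now the barriers themselves, please, with the geometry's own level at the head of the row.

A: Computed for this one step, keeping the structures of the saddle point and of the minima on both sides as B3LYP-D3(BJ)/def2-SVP gave them, the barrier in electronic energy above the reactant at its lowest located minimum in the gas phase is 26.8 kcal/mol at B3LYP-D3(BJ)/def2-SVP, 25.8 kcal/mol at B3LYP-D3(BJ)/def2-TZVP, 31.6 kcal/mol at M06-2X/6-311+G(d,p), 32.6 kcal/mol at M06-2X/def2-TZVP, 28.9 kcal/mol at PBE0-D3(BJ)/def2-TZVP and 31.7 kcal/mol at ωB97M-V/def2-TZVP.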